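`F[C:6][Cl:9].C[SiH:7](C)C1CCCC1`

I start with what is drawn. C6 carries one fluorine and one chlorine, and no hydrogen. Si7 carries four things: two methyl groups, a cyclopentyl ring of five carbons, and H7. I write the step out. `F[C:6][Cl:9].C[SiH:7](C)C1CCCC1>>C[Si:7](C)(C1CCCC1)[C@H:6](F)[Cl:9]`. As drawn, from left to right, this step is an insertion of a singlet carbene into the Si-H bond of a hydrosilane.

Now I read the changes off the two sides. C6-Si7 forms. C6-H7 forms. Si7-H7 breaks. That makes two new bonds and one lost bond. H7 leaves silicon and ends on carbon. C6 ends with four different neighbours: silicon, fluorine, chlorine and hydrogen. Si7 keeps its two methyl groups and its ring. The ring is the same on both sides of the arrow, so I set it aside and keep my eyes on C6, Si7 and H7.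

Three matters are open for me: where the saddle point lies, how high it stands, and how the bonds move against each other. I commit to following the path from the reactant end and taking them as they come.

I need my measures fixed. Energies are given in electronic energy at B3LYP-D3(BJ)/def2-SVP in the gas phase and a barrier is counted from the complex of the two partners, unless something else is named. One more convention: by bond order is meant the Wiberg bond order in the IAO basis.

I begin with the distances from C6 to Si7 and to H7, and I keep Si7-H7 in view. The point at 24% of the stretch of the path in which the bonds change has an electronic energy at B3LYP-D3(BJ)/def2-SVP in the gas phase of 2.7 kcal/mol above the complex of the two partners, with 2.77 Å for C6-Si7 (bond order 0.11), 2.04 Å for C6-H7 (0.12), 1.50 Å for Si7-H7 (0.80).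

Where does the transition state lie? 60% of the stretch of the path in which the bonds change lies before the transition state.

How high is it? The calculation puts the climb at a 5.6 kcal/mol barrier at B3LYP-D3(BJ)/def2-SVP in the gas phase, in electronic energy, above the complex of the two partners. Beside it I set a 6.6 kcal/mol barrier at ωB97M-V/def2-TZVP//B3LYP-D3(BJ)/def2-SVP in the gas phase, in electronic energy, above the complex of the two partners.

How far have the bonds come at that saddle point? Judged by how far the bond changes have come at the transition state, 37% on average (under 40% early, over 60% late), the transition state is early; the per cent of the stretch says where it lies on the way, which is another measure.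

Do the two new bonds change together, or one after the other? Along the path C6-H7 and C6-Si7 change together.

And how does the breaking bond stand against the new bond to silicon at the transition state? Si7-H7 and C6-Si7 are about equally far along at the transition state.

I note the overall form of the profile. The path runs in one stage.

I go on along the path and return to C6-Si7, C6-H7 and Si7-H7. The point at 100% of the stretch of the path in which the bonds change has an electronic energy at B3LYP-D3(BJ)/def2-SVP in the gas phase of 29.8 kcal/mol below the complex of the two partners, with 2.04 Å for C6-Si7 (bond order 0.74), 1.12 Å for C6-H7 (0.92), 2.16 Å for Si7-H7 (0.03).

At 100% of that stretch the path is not yet at its end: the energy there lies 41.3 kcal/mol above the minimum at the product end of the path. For the path from end to end, the calculation gives a reaction energy of -71.1 kcal/mol at B3LYP-D3(BJ)/def2-SVP in the gas phase, in electronic energy, between the minima at the two ends of the path.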